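Student: How close can somebody get to the transition state of this alkenyl shift from the drawings alone?

Let us begin with what the forecaster could see. It had the two structures, `C/C=[C:6](C)/[C:2](=[CH:7]/N)[NH2:5]` and `C/C=[C:6](\C)[CH:7](N)[C-:2]=[NH2+:5]`, the list of bonds that change, and the method that would be used. It had no energy, no distance and no bond order from the calculation.

The drawings already say a good deal. In the reactant C2 carries the amino nitrogen N5 and the alkenyl carbon C6, and it is doubly bonded to C7, which carries the other amino group. In the product C6 sits on C7. So C6-C7 forms and C2-C6 breaks, and the three carbons C2, C6 and C7 make up a ring of three atoms at the transition state. As drawn, C2-N5 rises from a single to a double bond, C2 ends with a formal negative charge and N5 with a formal positive charge, and C7 ends as a saturated carbon.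

From this the forecaster reasoned forward. The forecaster judged that a product with separated charges should lie high above the neutral reactant. It reasoned that a strongly uphill step should have a transition state resembling the product, and that the barrier should exceed the reaction energy. The forecaster pictured C6 bridging C2 and C7. It thought that the alkenyl group could use its own pi system to hold on to both carbons, and that this should soften the cost. The forecaster held that the two amino groups should help as well. Still, the forecaster argued that breaking a carbon-carbon bond while separating charge would be costly, and its barrier guess was set on that reasoning. For the geometry, the forecaster inferred that a late saddle point should show the old bond considerably stretched, and that the new bond should already be rather short.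

Now to the calculation, geometry first. The bridging carbon is found with lengths of 1.72 Å for C6-C7 and 1.72 Å for C2-C6 at the transition state. For reference, the old bond starts from a C2-C6 distance of 1.47 Å at the reactant end of the path, and the new one ends at a C6-C7 distance of 1.53 Å at the product end of the path. The saddle point has a single imaginary frequency of 433i cm-1, and of the stretching of the two forming and breaking bonds in the imaginary mode, C2-C6 makes up 64%.

Distances are one view; the sharing of electrons is another. A word on terms: by bond order is meant the Wiberg bond order in the IAO basis, by charge the IAO charge, at B3LYP-D3(BJ)/def2-SVP. The calculation gives a C6-C7 bond order of 0.61 at the transition state and a C2-C6 bond order of 0.61. The two bonds flanking the bridge are also worth a look: the calculation gives a C2-N5 bond order of 1.26 and a C2-C7 bond order of 1.21. Counted as progress, C6-C7 has covered 62% of the way to its product bond order, while C2-C6 has covered 45% of the way to its product bond order. Over both bonds, on average the two forming and breaking bonds stand at 54% of their change in bond order. As for C2, the atom drawn with the negative charge in the product, the calculation gives a charge of 0.06 e on C2 at the reactant end of the path and then a charge of -0.14 e on C2 at the transition state. On the course of the path, the path has a single stage.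

Then the energies, and here a convention is needed: the level is ωB97M-V/def2-TZVP//B3LYP-D3(BJ)/def2-SVP in the gas phase and the energies are given in electronic energy, unless something else is named; a barrier is counted from the minimum at the reactant end of the path. The calculation gives a reaction energy of 34.1 kcal/mol in electronic energy between the minima at the two ends of the path at ωB97M-V/def2-TZVP//B3LYP-D3(BJ)/def2-SVP in the gas phase. For the climb to the bridged arrangement it gives a barrier of 61.0 kcal/mol in electronic energy above the minimum at the reactant end of the path at ωB97M-V/def2-TZVP//B3LYP-D3(BJ)/def2-SVP in the gas phase.

With that we can go through the guesses one at a time. On the energy, the blind forecast of 55.0 kcal/mol for the barrier in electronic energy above the minimum at the reactant end of the path at ωB97M-V/def2-TZVP//B3LYP-D3(BJ)/def2-SVP in the gas phase came out 6.0 kcal/mol too low. On where the saddle point lies along the path, the blind forecast that the transition state would be late does not hold: the saddle point is central. On the new bond, the blind forecast of 1.85 Å for C6-C7 at the transition state came out 0.13 Å too long, which counts as a hit. On the old bond, the forecast of 2.10 Å for C2-C6 came out 0.38 Å too long.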